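Two bonds have to be made in `O=C1CC[N+:9](=[CH2:5])[N-:1]1.CC[C:4]#[CH:6]>>CC[C:4]1=[CH:6][N:1]2C(=O)CC[N:9]2[CH2:5]1`: C5-C4 and N1-C6. No bond is broken outright, but two multiple bonds of the drawn structures change as well. C5-N9, the double bond from the methylene carbon to the nitrogen with the formal positive charge, drops to a single bond. C4-C6, the triple bond of the alkyne, drops to a double bond. The labels pair the ends. C5 meets C4, the alkyne carbon that bears the ethyl group, and N1, which has the formal negative charge and is bonded to the carbonyl carbon, meets C6, the terminal alkyne carbon. C5, N9, N1, C6 and C4 then make up a new five-membered ring, which shares N1 and N9 with the five-membered ring already present. As drawn, from left to right, this step is a 1,3-dipolar cycloaddition of an azomethine imine to an alkyne.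

The saddle point of this step and the minima on both sides were optimised at B3LYP-D3(BJ)/def2-SVP, and every other level here is a single point on those geometries. How high does the saddle point lie above the separated molecules, how much energy does the step release, and by how much do these two numbers differ from level to level? The setting, unless another is named: electronic energy, B3LYP-D3(BJ)/def2-SVP, the gas phase, with a barrier measured from the separated molecules. For the saddle point, the calculation finds a barrier of 7.3 kcal/mol above the separated molecules, in electronic energy at B3LYP-D3(BJ)/def2-SVP in the gas phase. The step as a whole comes out with a reaction energy that comes to -60.3 kcal/mol between the separate, relaxed molecules of the two sides, in electronic energy at B3LYP-D3(BJ)/def2-SVP in the gas phase.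

The first single point uses B3LYP/6-31G(d), which has another basis set. The saddle point then carries a barrier of 13.6 kcal/mol above the separated molecules, in electronic energy at B3LYP/6-31G(d)//B3LYP-D3(BJ)/def2-SVP in the gas phase. With B3LYP-D3(BJ)/def2-SVP as the reference, B3LYP/6-31G(d)//B3LYP-D3(BJ)/def2-SVP gives a barrier, counted from the separated molecules, that is 6.3 kcal/mol higher, in electronic energy in the gas phase. The step as a whole carries a reaction energy that comes to -52.8 kcal/mol between the separate, relaxed molecules of the two sides, in electronic energy at B3LYP/6-31G(d)//B3LYP-D3(BJ)/def2-SVP in the gas phase.

The second single point uses ωB97X-D/def2-SVP, another functional on the basis set of the reference. Here the saddle point carries a barrier of 9.4 kcal/mol above the separated molecules, in electronic energy at ωB97X-D/def2-SVP//B3LYP-D3(BJ)/def2-SVP in the gas phase. With B3LYP-D3(BJ)/def2-SVP as the reference, ωB97X-D/def2-SVP//B3LYP-D3(BJ)/def2-SVP gives a barrier, counted from the separated molecules, that is 2.1 kcal/mol higher, in electronic energy in the gas phase. For the step as a whole, the calculation arrives at a reaction energy that comes to -67.1 kcal/mol between the separate, relaxed molecules of the two sides, in electronic energy at ωB97X-D/def2-SVP//B3LYP-D3(BJ)/def2-SVP in the gas phase. Outside that comparison, ωB97M-V/def2-TZVP, which benchmarks usually find more accurate, gives this step a barrier of 11.5 kcal/mol and a reaction energy of -58.0 kcal/mol on the same geometries.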